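What can be read off the drawings alone? In `C[CH3:4].O=[C:7]=[N:2]O>>C[CH2:4][C:7](=O)[NH:2]O` and in `NC(N)[N:2]=[C:7]=O.C[CH3:4]>>C[CH2:4][C:7](=O)[NH:2]C(N)N` the same ethane, `C[CH3:4]`, meets an isocyanate. C4-C7 forms, H4 goes from C4 to N2, and C4-H4 breaks. The four reacting atoms form a ring of four at the saddle point. The one change is the group on N2: a hydroxy group in `O=[C:7]=[N:2]O`, a diaminomethyl group in `NC(N)[N:2]=[C:7]=O`. It sits directly on an atom that receives a new bond, and next to C7.

What would one make of that change without a calculation? The forecaster reasoned that the barrier would depend on how the group on N2 polarises the cumulene and on how it tolerates negative charge gathering on N2. It reasoned that an oxygen directly on N2 would pull electron density away, that C7 would then be a stronger electrophile toward C4, and that the same pull would steady the charge on N2. The forecaster thought the saturated carbon of the other group would donate mildly, and that its amino groups would reach N2 only weakly. It expected the hydroxy member to have the lower barrier, by a small but clear gap.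

Before any energy one has to know how it is counted: barriers are counted from the separate reactants, each as the data set optimised it on its own; unless something else is named they are given in electronic energy, in the gas phase, at B3LYP-D3/TZVP. The energies are the RGD1 data set's own, at B3LYP-D3/TZVP; the set assigned each saddle point to its reaction with a trained classifier and reports no path followed from any of them at a DFT level; bond orders and charges are ours, at B3LYP-D3(BJ)/def2-SVP on the data set's geometries. On which member: the blind forecast that the hydroxy member would have the lower barrier holds: the barrier in electronic energy at B3LYP-D3/TZVP in the gas phase (above the separate reactants, each as the data set optimised it on its own) for the diaminomethyl member, 69.6 kcal/mol, is higher than that for the hydroxy member, 55.0 kcal/mol. The difference itself comes next: the barrier in electronic energy at B3LYP-D3/TZVP in the gas phase (above the separate reactants, each as the data set optimised it on its own) of the hydroxy member lies 14.6 kcal/mol below that of the diaminomethyl member. As to its size, the blind forecast of 2.5 kcal/mol for the gap by which the hydroxy member would lie below the other, both barriers taken in electronic energy at B3LYP-D3/TZVP in the gas phase (above the separate reactants, each as the data set optimised it on its own), came out 12.1 kcal/mol too small.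

What do the two saddle points look like? The changed group stands on N2. The bond to ask about is the one between H4 and N2: H4-N2 at the transition state of the hydroxy member, 1.31 Å, is shorter than N2-H4 at the transition state of the diaminomethyl member, 1.36 Å. The neighbour of N2 is C7, and for its new bond the optimised structures say that C4-C7 at the transition state of the diaminomethyl member, 1.94 Å, is shorter than that bond at the transition state of the hydroxy member, 1.99 Å. What stays put? In the calculation the two members are about the same in the C4-H4 distance, the charge on C4 and the charge on C7, all at the transition state.

Lengths alone do not say how much of its change a bond has made, and for that a definition is needed: the bond orders are of Wiberg's kind, in the IAO basis and the charges are IAO charges, at B3LYP-D3(BJ)/def2-SVP on the data set's geometries. For the one member, at the transition state of the hydroxy member, H4-N2 and C4-C7 are about equally far along. For the other, at the transition state of the diaminomethyl member, C4-H4 is further along than N2-H4. On position, the transition state is central in both members.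

Which atoms carry different charge? On the atom that bears the group, the charge on N2 at the transition state of the hydroxy member, -0.26 e, is more positive than that at the transition state of the diaminomethyl member, -0.45 e. On the hydrogen, the charge on H4 at the transition state of the hydroxy member, 0.28 e, is more negative than that at the transition state of the diaminomethyl member, 0.31 e.

What about the product side? Both members give one amide molecule, `CCC(=O)NO` and `CCC(=O)NC(N)N`, and the reaction energy in electronic energy at B3LYP-D3/TZVP in the gas phase (between the molecules of the two sides, each as the data set optimised it on its own) for the hydroxy member, -25.6 kcal/mol, is lower than that for the diaminomethyl member, -17.2 kcal/mol.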